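`Cl/[CH:8]=[CH:7]/[CH:9]=[CH2:1].Brc1ccc(C[CH:5]=[O:6])cc1`

Notes to self, on one saddle point and what its barrier means. The reacting atoms make a ring of six, and going round it I meet C8, C7, C9, C1, O6 and C5. The step as drawn is `Cl/[CH:8]=[CH:7]/[CH:9]=[CH2:1].Brc1ccc(C[CH:5]=[O:6])cc1>>Cl[C@H:8]1[CH:7]=[CH:9][CH2:1][O:6][C@H:5]1Cc1ccc(Br)cc1`. As drawn, from left to right, this step is a hetero-Diels-Alder reaction of a diene with a heterodienophile.

Reading the drawing, atom by atom: C8 is the diene end that carries the chlorine, and C1 is the plain methylene end. C5 is the aldehyde carbon, joined to the bromobenzyl part through its methylene group, and O6 is the aldehyde oxygen. Two bonds form: C8-C5 and C1-O6. C7-C9 rises to a double bond. C8-C7 drops to a single bond. C9-C1 drops to a single bond. C5-O6 drops to a single bond. The product is a six-membered ring of five carbons and one oxygen, with the chlorine on C8 and the bromobenzyl group on C5. The saddle point is endo.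

One saddle point, yet several numbers can carry the name barrier, so I want the questions written down. How high is the climb from the separated molecules? If the geometries stay put and only the energy method changes, what does each level give? How far does each one move from the level that made the geometries? And where does the step end?

For the reference number, the level is ωB97M-V/def2-TZVP//B3LYP-D3(BJ)/def2-SVP in the gas phase, the energies are given in electronic energy and a barrier is counted from the separated molecules, unless something else is named. The climb to this endo saddle point comes out as a barrier of 23.0 kcal/mol at ωB97M-V/def2-TZVP//B3LYP-D3(BJ)/def2-SVP in the gas phase, in electronic energy, above the separated molecules.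

Now the same structures under the other levels. Keeping the structures of the saddle point and of the minima on both sides as B3LYP-D3(BJ)/def2-SVP gave them, the barrier in electronic energy above the separated molecules in the gas phase is 15.8 kcal/mol at B3LYP-D3(BJ)/def2-SVP, 15.6 kcal/mol at B3LYP-D3(BJ)/6-31G(d), 21.0 kcal/mol at B3LYP-D3(BJ)/def2-TZVP, 20.3 kcal/mol at ωB97X-D/def2-SVP and 23.0 kcal/mol at ωB97M-V/def2-TZVP.

Next, the offsets, one entry per level, so I can find them again. First entry: with B3LYP-D3(BJ)/def2-SVP as the reference, B3LYP-D3(BJ)/6-31G(d)//B3LYP-D3(BJ)/def2-SVP moves the barrier, counted from the separated molecules, by no more than 0.2 kcal/mol, in electronic energy in the gas phase: the two values count as about the same. Second entry: with B3LYP-D3(BJ)/def2-SVP as the reference, B3LYP-D3(BJ)/def2-TZVP//B3LYP-D3(BJ)/def2-SVP gives a barrier, counted from the separated molecules, that is 5.2 kcal/mol higher, in electronic energy in the gas phase. Third entry: with B3LYP-D3(BJ)/def2-SVP as the reference, ωB97X-D/def2-SVP//B3LYP-D3(BJ)/def2-SVP gives a barrier, counted from the separated molecules, that is 4.5 kcal/mol higher, in electronic energy in the gas phase.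

That leaves the far end of the path, the ring `Cl[C@H]1C=CCO[C@H]1Cc1ccc(Br)cc1`. The step has a reaction energy of -17.5 kcal/mol at B3LYP-D3(BJ)/def2-SVP in the gas phase, in electronic energy, between the minima at the two ends of the path. The step has a reaction energy of -19.2 kcal/mol at ωB97M-V/def2-TZVP//B3LYP-D3(BJ)/def2-SVP in the gas phase, in electronic energy, between the minima at the two ends of the path.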